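The question is which bonds change in the step `Cc1ccc([C:7](=[O:6])[CH2:3][SiH:9](C)C)cc1>>Cc1ccc([C:7]([O:6][SiH:9](C)C)=[CH2:3])cc1`, and what margin belongs on a further step of its class. The carbonyl carbon C7 of the reactant `Cc1ccc([C:7](=[O:6])[CH2:3][SiH:9](C)C)cc1` carries O6 as a double-bonded oxygen, a benzene ring with a methyl group para to C7, and the methylene carbon C3. C3 carries two hydrogens besides C7 and the silicon atom Si9, and Si9 carries two methyl groups and one hydrogen. This reactant is a ketone with a silyl group on the carbon next to the carbonyl. As drawn, from left to right, this step is a 1,3-shift of a silyl group from carbon to oxygen. The product `[CH2:3]=[C:7]([O:6][SiH:9](C)C)c1ccc(C)cc1` is a silyl enol ether. Si9-O6 is new on this side, and Si9-C3 is gone. Si9 passes from C3 to O6. C3-C7 rises to a double bond, and C7-O6 drops to a single bond. O6 links C7 and Si9, and C3 is a methylene end whose only bond to a heavy atom is the one to C7. The energies are electronic, in the gas phase; reaction energies are differences between the reactant and the product, each at its lowest located minimum; both levels are run on one set of geometries, from B3LYP-D3(BJ)/def2-SVP. The reaction energy of this step is -6.0 kcal/mol at B3LYP-D3(BJ)/def2-SVP, -8.3 kcal/mol at B3LYP-D3(BJ)/def2-TZVP, a shift of -2.3 kcal/mol. Within the class, over 203 counted steps, the same change of level shifts the reaction energy by -2.5 kcal/mol in the median, by -3.3 kcal/mol to -1.8 kcal/mol in eight of ten; among those counted, this step lies inside that span. With a further step of this class in hand, take 2.5 kcal/mol off the value at B3LYP-D3(BJ)/def2-SVP, and the result estimates that step's reaction energy at B3LYP-D3(BJ)/def2-TZVP, with a margin of 0.8 kcal/mol, as far as that span reaches from the median; that margin is on the change of level alone. Worked on this step, -6.0 kcal/mol less 2.5 kcal/mol makes -8.5 kcal/mol; at B3LYP-D3(BJ)/def2-TZVP the calculation gives -8.3 kcal/mol, 0.2 kcal/mol away, inside the margin; if the 2.5 kcal/mol is left out, the gap comes to 2.3 kcal/mol.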